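`CC(C)(C)O[CH2:6][C:9](=O)[N:1]=[N+:2]=[N-:4]`

One bond forms, C6-N1, and two bonds break, C6-C9 and N1-N2. In the same step C9-N1 rises to a double bond, and N2-N4 ends as the triple bond of dinitrogen. The whole change is drawn as `CC(C)(C)O[CH2:6][C:9](=O)[N:1]=[N+:2]=[N-:4]>>CC(C)(C)O[CH2:6][N:1]=[C:9]=O.[N:2]#[N:4]`.

Which atom ends where? In `CC(C)(C)O[CH2:6][C:9](=O)[N:1]=[N+:2]=[N-:4]`, C6 is the methylene carbon between the ether oxygen of the tert-butyl group and the carbonyl carbon C9. N1 is the azide nitrogen on C9, N2 the central nitrogen and N4 the terminal one. In `CC(C)(C)O[CH2:6][N:1]=[C:9]=O`, C6 is bonded to N1, N1 to C9, and C9 still bears its oxygen, while N2 and N4 make up `N#N`.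

As drawn, from left to right, this step is a Curtius rearrangement.

Where do the geometries come from? The saddle point of this step and the minima on both sides were optimised at B3LYP-D3(BJ)/def2-SVP in the gas phase. Every other level in this text is a single point on those geometries. Two questions stay open. What does going to each other level do to the barrier? And how high is the barrier at each level?

One convention serves for all that comes: barriers are counted from the reactant at its lowest located minimum; unless something else is named they are given in electronic energy, in the gas phase, at B3LYP-D3(BJ)/def2-SVP.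

What does the dispersion term do at the geometry's own level? At B3LYP-D3(BJ)/def2-SVP, in electronic energy, the D3(BJ) dispersion term moves the barrier, counted from the reactant at its lowest located minimum, by 0.2 kcal/mol, which counts as about the same.

What does each further level do? Take them one functional after another.

Going from B3LYP-D3(BJ)/def2-SVP to M06-2X/def2-TZVP//B3LYP-D3(BJ)/def2-SVP, in electronic energy in the gas phase, lowers the barrier, counted from the reactant at its lowest located minimum, by 2.6 kcal/mol.

The next level keeps the basis set of the geometry's own level and takes another functional. Going from B3LYP-D3(BJ)/def2-SVP to PBE0-D3(BJ)/def2-SVP//B3LYP-D3(BJ)/def2-SVP, in electronic energy in the gas phase, raises the barrier, counted from the reactant at its lowest located minimum, by 5.4 kcal/mol.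

That functional with the other basis set comes next. Going from B3LYP-D3(BJ)/def2-SVP to PBE0-D3(BJ)/def2-TZVP//B3LYP-D3(BJ)/def2-SVP, in electronic energy in the gas phase, moves the barrier, counted from the reactant at its lowest located minimum, by 0.1 kcal/mol, which counts as about the same.

One further functional remains, on that same basis set. Going from B3LYP-D3(BJ)/def2-SVP to ωB97M-V/def2-TZVP//B3LYP-D3(BJ)/def2-SVP, in electronic energy in the gas phase, lowers the barrier, counted from the reactant at its lowest located minimum, by 6.1 kcal/mol.

How high, then, is the barrier at each level, in the same order? The barrier in electronic energy above the reactant at its lowest located minimum in the gas phase, always with the saddle point and the minima on both sides as optimised at B3LYP-D3(BJ)/def2-SVP, comes to 35.0 kcal/mol at B3LYP-D3(BJ)/def2-SVP, 35.1 kcal/mol at B3LYP/def2-SVP, 32.3 kcal/mol at M06-2X/def2-TZVP, 40.3 kcal/mol at PBE0-D3(BJ)/def2-SVP, 34.9 kcal/mol at PBE0-D3(BJ)/def2-TZVP and 28.9 kcal/mol at ωB97M-V/def2-TZVP.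

What remains is the energy of the whole step, from `CC(C)(C)OCC(=O)N=[N+]=[N-]` to `CC(C)(C)OCN=C=O` and `N#N`. The calculation gives a reaction energy in electronic energy between the separate, relaxed molecules of the two sides at B3LYP-D3(BJ)/def2-SVP in the gas phase that comes to -48.1 kcal/mol. Beside it stands a reaction energy in electronic energy between the separate, relaxed molecules of the two sides at B3LYP/def2-SVP//B3LYP-D3(BJ)/def2-SVP in the gas phase that comes to -50.5 kcal/mol. The next entry is a reaction energy in electronic energy between the separate, relaxed molecules of the two sides at M06-2X/def2-TZVP//B3LYP-D3(BJ)/def2-SVP in the gas phase that comes to -57.1 kcal/mol. Then comes a reaction energy in electronic energy between the separate, relaxed molecules of the two sides at PBE0-D3(BJ)/def2-SVP//B3LYP-D3(BJ)/def2-SVP in the gas phase that comes to -43.9 kcal/mol. With the other basis set there is a reaction energy in electronic energy between the separate, relaxed molecules of the two sides at PBE0-D3(BJ)/def2-TZVP//B3LYP-D3(BJ)/def2-SVP in the gas phase that comes to -47.8 kcal/mol. The sequence closes with a reaction energy in electronic energy between the separate, relaxed molecules of the two sides at ωB97M-V/def2-TZVP//B3LYP-D3(BJ)/def2-SVP in the gas phase that comes to -57.6 kcal/mol.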